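Question: how closely can the barrier of `N/[C:6](O)=[C:4](\N)[CH2:7][C:2](=O)O>>N[C:6](O)([C:2](=O)O)[C:4](N)=[CH2:7]` be estimated from other reactions that change the same bonds, before the case itself is treated?

Begin with the bonds. In the reactant `N/[C:6](O)=[C:4](\N)[CH2:7][C:2](=O)O` the carboxyl carbon C2 hangs on the methylene carbon C7, C7 is joined to C4, and C4 is doubly bonded to C6. In the product `N[C:6](O)([C:2](=O)O)[C:4](N)=[CH2:7]` the carboxyl carbon sits on C6. So C2-C6 forms and C7-C2 breaks. Along with this shift, C6-C4 drops to a single bond, and C7-C4 rises to a double bond, which leaves C7 as a terminal methylene end. The carboxyl group thus moves from one end of a chain of three carbon atoms to the other end, and the reacting atoms C2, C6, C4 and C7 form a ring of four atoms at the transition state. Which other reactions change the same bonds, and what makes them one group?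

The class is defined by the bonds that form, break and change their bond order (C2-C6 forms, C7-C2 breaks, and C7-C4 and C6-C4 change their bond order), by one reactant molecule and by the RGD1 data set, computed anew at B3LYP-D3(BJ)/def2-SVP; nothing else is shared by rule. The numbers of the class are counted over 55 of the reactions of this class from the RGD1 data set that we have computed anew, each with a path of our own that joins its two ends.

The lengths come next. How far from C6 and from C7 does the migrating carbon stand at the saddle points of the group? For the forming bond the count gives a median C2-C6 length of 1.96 Å at the transition states of the class. For the breaking bond the spread runs between a 10th-percentile C7-C2 length of 1.76 Å and a 90th-percentile C7-C2 length of 2.33 Å. What does the card say for the present case, and where does the optimised saddle point lie? For the forming bond, the class card's estimate of 1.98 Å for C2-C6 at the transition state, made without this reaction, came out 0.30 Å too long. For the breaking bond, the class card's estimate of 1.96 Å for C7-C2 at the transition state, made without this reaction, came out 0.26 Å too long. Set side by side at this reaction's own saddle point, C2-C6 at the transition state, 1.68 Å, and C7-C2, 1.70 Å, are about the same. Which of the two bonds has come further? Here a convention is needed: bond orders are Wiberg bond orders in the IAO basis, at B3LYP-D3(BJ)/def2-SVP. By that measure, C2-C6 is further along than C7-C2 at the transition state, and the saddle point is central.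

Now the energies, with the convention stated once: unless something else is named, an energy here is an electronic energy at ωB97M-V/def2-TZVP on geometries from B3LYP-D3(BJ)/def2-SVP in the gas phase, and a barrier is counted from the minimum at the reactant end of the path. How high do the barriers of the group lie? The anchor is a median barrier of the class of 66.0 kcal/mol in electronic energy above the minimum at the reactant end of the path. Toward the upper end of the spread stands a 90th-percentile barrier of the class of 89.3 kcal/mol. The two ends of the paths are separated by a median reaction energy of the class of 6.2 kcal/mol in electronic energy.

What does this yield for the carboxyl shift at hand? For the barrier, the class card's estimate of 66.2 kcal/mol for the barrier in electronic energy above the minimum at the reactant end of the path at ωB97M-V/def2-TZVP//B3LYP-D3(BJ)/def2-SVP in the gas phase, made without this reaction, came out 14.9 kcal/mol too high. How reliable is such an estimate over the counted reactions? The test of the card on itself gives a mean absolute error of 13.1 kcal/mol for the card's own estimate of the barrier in electronic energy (the median of the other members), each member left out in turn.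

The estimate is a statistic and is distinct from a treatment of the molecule itself. What remains is the reaction's own result. For the shift of C2 the computed path shows a barrier of 51.3 kcal/mol in electronic energy above the minimum at the reactant end of the path at ωB97M-V/def2-TZVP//B3LYP-D3(BJ)/def2-SVP in the gas phase. Between reactant and product the calculation finds a reaction energy of 5.5 kcal/mol in electronic energy between the minima at the two ends of the path at ωB97M-V/def2-TZVP//B3LYP-D3(BJ)/def2-SVP in the gas phase.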